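How high is the barrier of this step, when one saddle point can be quoted with so many different numbers?

Begin by reading what sits on the reacting atoms in `CO[B-:6](OC)([c:2]1cc(F)cc(F)c1)[N:7](C)[Cl:9]>>CO[B:6](OC)[N:7](C)[c:2]1cc(F)cc(F)c1.[Cl-:9]`. B6 carries the formal negative charge, two methoxy groups, the aryl ring through C2, and N7. N7 carries a methyl group and Cl9. The ring carries two fluorine atoms. Reading across the arrow, C2-B6 breaks, N7-Cl9 breaks and C2-N7 forms. The step drawn here, read from left to right, is a shift of carbon from boron to nitrogen with loss of chloride.

Take first what a blind forecaster expected. The forecaster pictured N7 with its chlorine as an electrophilic nitrogen and the boron-bound aryl group as the nucleophile. The forecaster reasoned that C2 would start right next to N7 and that chloride would be an excellent leaving group. The two methoxy groups should make boron willing to let go of a substituent. The forecaster thought that the two fluorine atoms would make the aryl carbon a weaker nucleophile. For the reaction energy, the forecaster argued that a weak nitrogen-chlorine bond and a polar boron-carbon bond would give way to a strong aryl carbon-nitrogen bond and a boron-nitrogen bond with pi donation. The negative charge should move from boron to a solvated chloride.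

Now we need a convention for the numbers. The level is ωB97M-V/def2-TZVP//B3LYP-D3(BJ)/ma-def2-SVP (with p functions on hydrogen) in a conductor-like polarizable continuum model of tetrahydrofuran, the energies are given in electronic energy and a barrier is counted from the reactant at its lowest located minimum, unless something else is named; the geometries were optimised in that medium too. The calculation gives a 24.4 kcal/mol barrier in electronic energy above the reactant at its lowest located minimum at ωB97M-V/def2-TZVP//B3LYP-D3(BJ)/ma-def2-SVP (with p functions on hydrogen) in a conductor-like polarizable continuum model of tetrahydrofuran. As to the climb, the blind forecast of 14.0 kcal/mol for the barrier in electronic energy above the reactant at its lowest located minimum at ωB97M-V/def2-TZVP//B3LYP-D3(BJ)/ma-def2-SVP (with p functions on hydrogen) in a conductor-like polarizable continuum model of tetrahydrofuran lies 10.4 kcal/mol under the calculated value.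

Let us keep the saddle point and change only the kind of energy. Adding the vibrational ground state brings a 23.4 kcal/mol barrier in electronic energy with zero-point energy above the reactant at its lowest located minimum at ωB97M-V/def2-TZVP//B3LYP-D3(BJ)/ma-def2-SVP (with p functions on hydrogen) in a conductor-like polarizable continuum model of tetrahydrofuran. The next kind along is a 23.6 kcal/mol barrier in enthalpy above the reactant at its lowest located minimum at ωB97M-V/def2-TZVP//B3LYP-D3(BJ)/ma-def2-SVP (with p functions on hydrogen) in a conductor-like polarizable continuum model of tetrahydrofuran. After that stands a 23.0 kcal/mol barrier in free energy (harmonic, 1 atm) above the reactant at its lowest located minimum at ωB97M-V/def2-TZVP//B3LYP-D3(BJ)/ma-def2-SVP (with p functions on hydrogen) in a conductor-like polarizable continuum model of tetrahydrofuran. The treatment of low modes after Grimme gives each vibration an entropy between that of a harmonic oscillator and that of a free rotor, closer to the rotor the softer the vibration, while zero-point energy and enthalpy stay harmonic. With that treatment we reach a 23.0 kcal/mol barrier in free energy (low modes after Grimme, 1 atm) above the reactant at its lowest located minimum at ωB97M-V/def2-TZVP//B3LYP-D3(BJ)/ma-def2-SVP (with p functions on hydrogen) in a conductor-like polarizable continuum model of tetrahydrofuran. Changing the standard state brings a 23.0 kcal/mol barrier in free energy (harmonic, 1 M) above the reactant at its lowest located minimum at ωB97M-V/def2-TZVP//B3LYP-D3(BJ)/ma-def2-SVP (with p functions on hydrogen) in a conductor-like polarizable continuum model of tetrahydrofuran. Both changes at once bring a 23.0 kcal/mol barrier in free energy (low modes after Grimme, 1 M) above the reactant at its lowest located minimum at ωB97M-V/def2-TZVP//B3LYP-D3(BJ)/ma-def2-SVP (with p functions on hydrogen) in a conductor-like polarizable continuum model of tetrahydrofuran.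

Next, keep the structures and change the method applied to them. One set of structures, the saddle point and the minima on both sides as optimised at B3LYP-D3(BJ)/ma-def2-SVP (with p functions on hydrogen), gives a barrier in electronic energy above the reactant at its lowest located minimum in a conductor-like polarizable continuum model of tetrahydrofuran of 13.8 kcal/mol at B3LYP-D3(BJ)/ma-def2-SVP (with p functions on hydrogen), 16.4 kcal/mol at B3LYP-D3(BJ)/def2-TZVP, 22.7 kcal/mol at ωB97X-D/def2-TZVP and 24.4 kcal/mol at ωB97M-V/def2-TZVP.

The medium comes last. Going from the gas phase to a conductor-like polarizable continuum model of tetrahydrofuran at B3LYP-D3(BJ)/ma-def2-SVP (with p functions on hydrogen), both on the geometries optimised in a conductor-like polarizable continuum model of tetrahydrofuran, in electronic energy, lowers the barrier, counted from the reactant at its lowest located minimum, by 5.6 kcal/mol. Next, going from the gas phase to a conductor-like polarizable continuum model of dichloromethane at B3LYP-D3(BJ)/ma-def2-SVP (with p functions on hydrogen), both on the geometries optimised in a conductor-like polarizable continuum model of tetrahydrofuran, in electronic energy, lowers the barrier, counted from the reactant at its lowest located minimum, by 5.8 kcal/mol. Finally, going from the gas phase to a conductor-like polarizable continuum model of water at B3LYP-D3(BJ)/ma-def2-SVP (with p functions on hydrogen), both on the geometries optimised in a conductor-like polarizable continuum model of tetrahydrofuran, in electronic energy, lowers the barrier, counted from the reactant at its lowest located minimum, by 6.8 kcal/mol.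

That leaves the place where the step leads. The step closes with a -66.9 kcal/mol reaction energy in electronic energy between the minima at the two ends of the path at ωB97M-V/def2-TZVP//B3LYP-D3(BJ)/ma-def2-SVP (with p functions on hydrogen) in a conductor-like polarizable continuum model of tetrahydrofuran. Its path also shows a -74.7 kcal/mol reaction energy in electronic energy between the minima at the two ends of the path at B3LYP-D3(BJ)/ma-def2-SVP (with p functions on hydrogen) in a conductor-like polarizable continuum model of tetrahydrofuran. The step has a -58.0 kcal/mol reaction energy in electronic energy between the separate, relaxed molecules of the two sides at ωB97M-V/def2-TZVP//B3LYP-D3(BJ)/ma-def2-SVP (with p functions on hydrogen) in a conductor-like polarizable continuum model of tetrahydrofuran. The blind forecast of -50.0 kcal/mol for the reaction energy in electronic energy between the separate, relaxed molecules of the two sides at ωB97M-V/def2-TZVP//B3LYP-D3(BJ)/ma-def2-SVP (with p functions on hydrogen) in a conductor-like polarizable continuum model of tetrahydrofuran lies 8.0 kcal/mol over the calculated value.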